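What met the eye was `N[C:2](=O)[C:3](=[O:1])[NH:6][OH:9]>>N[C:2](=O)[N:6]=[C:3]=[O:1].[OH2:9]`. The forecaster thought at once of a rearrangement in which the leaving group would depart as water.

Which atoms are involved? As drawn, C3 carries O1, C2 and N6, and N6 carries H6 and O9. C2 bears an amino group and a carbonyl oxygen. Two bonds form, O9-H6 and N6-C2, and three break: N6-H6, C3-C2 and N6-O9. N6-C3 rises to a double bond.

What should make this step hard? The forecaster pictured C2 sliding from C3 onto N6 while N6-O9 would break. It argued that a carbonyl carbon bearing an amino group should be a poor migrating group. It reasoned that C2 would have no electron-rich system to donate into the vacancy developing at nitrogen. The forecaster thought that amide character would pull density away from C2. It expected H6 to pass from N6 to O9 through a tight three-centre arrangement with no base or second molecule to help. It concluded that each of these features should push the barrier up.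

Where should the transition state stand on the path? The forecaster reasoned that the poor migrating group and the shift of H6 would force the leaving group to be largely detached before the new bond to nitrogen could compensate. It concluded that the transition state would be late. It expected N6-O9 to be clearly elongated at that point. It expected C3-C2 to be stretched as well.

Now to the calculated structures, one bond at a time. Take the carbon-carbon bond that has to break. The calculation has C3-C2 measuring 1.54 Å at the reactant end of the path and C3-C2 measuring 1.59 Å at the transition state. The forecast of 1.95 Å for C3-C2 was 0.36 Å too long.

The nitrogen-oxygen bond is the next question. The optimised structures give N6-O9 measuring 1.39 Å at the reactant end of the path and N6-O9 measuring 1.75 Å at the transition state. The forecast of 1.80 Å for N6-O9 was 0.05 Å too long, which counts as a hit.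

How high is the climb? Barriers are counted from the minimum at the reactant end of the path; unless something else is named they are given in electronic energy, in the gas phase, at B3LYP-D3(BJ)/def2-SVP. The step has to pass a 60.0 kcal/mol barrier in electronic energy above the minimum at the reactant end of the path at B3LYP-D3(BJ)/def2-SVP in the gas phase. The blind forecast of 46.0 kcal/mol for the barrier in electronic energy above the minimum at the reactant end of the path at B3LYP-D3(BJ)/def2-SVP in the gas phase was 14.0 kcal/mol too low. The step as a whole comes with a -38.2 kcal/mol reaction energy in electronic energy between the minima at the two ends of the path at B3LYP-D3(BJ)/def2-SVP in the gas phase.

How far has H6 travelled between its two partners? The optimised geometry has N6-H6 measuring 1.02 Å at the reactant end of the path, then N6-H6 measuring 1.23 Å at the transition state beside O9-H6 measuring 1.17 Å.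

And the bond that C2 must form with N6? The computed geometry sets N6-C2 measuring 2.38 Å beside N6-C2 measuring 1.43 Å at the product end of the path.

Lengths give one view of the bonds, and electron counts give another. The charges are IAO charges and the bond orders are of Wiberg's kind, in the IAO basis. Which charges belong to the atoms that trade the hydrogen? The path starts from H6 with a charge of 0.29 e at the reactant end of the path and goes on to H6 with a charge of 0.37 e at the transition state. Its new partner appears as O9 with a charge of -0.42 e at the reactant end of the path and O9 with a charge of -0.45 e at the transition state.

How far has each bond come? Around the moving hydrogen, N6-H6 has made 51% of its change in bond order, and O9-H6 has made 47% of its change in bond order. For the two bonds between heavy atoms that break, the bond order of C3-C2 at the transition state, 0.80, and that of N6-O9, 0.77, are about the same. Of these two, N6-O9 has made 24% of its change in bond order at the transition state, while C3-C2 has made 10% of its change in bond order. The bond that C2 must form stands at a bond order of 0.03 for N6-C2, and N6-C2 has made 2% of its change in bond order.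

What about the bonds around C3? Here the calculation shows a bond order of 1.23 for N6-C3 and a bond order of 1.78 for C3-O1.

In what sequence do these changes run? The path runs in two stages through a single transition state, with no minimum between them. Along the path N6-O9 changes before N6-C2, and along the path N6-C2 lags behind C3-C2. Along the path N6-O9 changes before C3-C2.

One figure remains for the step as a whole. The several forming and breaking bonds have made 27% of their change in bond order on average at the transition state. The blind forecast that the transition state would be late does not hold: the transition state is early.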